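`Clc1cccc(/[C:2]([CH:11]=[CH2:1])=[CH:6]/[CH:3]=[CH:7]\[CH3:8])c1`

Start at the methyl group, C8: it carries H8, the hydrogen that moves. C8 sits on C7, C7 is double-bonded to C3, C3 is joined to C6, and C6 is double-bonded to C2. C2 bears the chloroaryl ring and a vinyl group, in which C11 is double-bonded to the terminal methylene C1. So in `[CH2:1]=[CH:11]/[C:2](=[CH:6]\[CH:3]=[CH:7]/[CH3:8])c1cccc(Cl)c1` three double bonds stand in one conjugated chain running from C7 out to C1, with the ring hanging on C2.

Two ways out of this one reactant. The one-seven hydrogen shift to EZ-alkenes is `Clc1cccc(/[C:2]([CH:11]=[CH2:1])=[CH:6]/[CH:3]=[CH:7]\[CH3:8])c1>>Clc1cccc([C:2](=[CH:11]/[CH3:1])/[CH:6]=[CH:3]\[CH:7]=[CH2:8])c1`. The H8-C1 bond forms and the H8-C8 bond breaks. C8-C7, C3-C6 and C2-C11 each rise to a double bond, and C7-C3, C6-C2 and C11-C1 each drop to a single bond. C1 ends as a methyl group in `C=C/C=C\C(=C/C)c1cccc(Cl)c1`.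

The one-five hydrogen shift to Z-alkene is `C=C/[C:2](c1cccc(Cl)c1)=[CH:6]\[CH:3]=[CH:7]/[CH3:8]>>C=C[C@H:2](c1cccc(Cl)c1)/[CH:6]=[CH:3]\[CH:7]=[CH2:8]`. The H8-C2 bond forms and the H8-C8 bond breaks. C8-C7 and C3-C6 rise to double bonds, and C7-C3 and C6-C2 drop to single bonds. The vinyl group stays untouched, and C2 ends up saturated, bearing the former H8, in `[CH2:8]=[CH:7]/[CH:3]=[CH:6]\[C@H:2](C=C)c1cccc(Cl)c1`. So the fork is simple: same hydrogen, same departure carbon, two landing carbons, C1 and C2.

The forecaster reasoned that the longer relay would spread the bonding changes over more centres. The forecaster argued that a hydrogen arriving on C2 would cost the conjugation between the aryl ring and the vinyl group. The forecaster expected that the one-seven product would keep the ring conjugated with a full triene, and that this gain should already be felt at the transition state. The forecaster thought that coiling the reactant for the one-seven shift would count against that path. The forecaster expected that the one-seven shift would have the lower barrier, and it also guessed the size of the gap.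

Convention for everything below: energies are given in electronic energy at ωB97M-V/def2-TZVP//B3LYP-D3(BJ)/def2-SVP in the gas phase, unless something else is named, and a barrier is counted from the reactant at its lowest located minimum.

Now the order of the two barriers: the blind forecast that the one-seven hydrogen shift to EZ-alkenes path would have the lower barrier holds: the barrier in electronic energy above the reactant at its lowest located minimum at ωB97M-V/def2-TZVP//B3LYP-D3(BJ)/def2-SVP in the gas phase on the one-seven hydrogen shift to EZ-alkenes path, 27.8 kcal/mol, is lower than that on the one-five hydrogen shift to Z-alkene path, 42.4 kcal/mol. The blind forecast of 9.0 kcal/mol for the gap by which the one-seven hydrogen shift to EZ-alkenes path would lie below the other, both barriers taken in electronic energy above the reactant at its lowest located minimum at ωB97M-V/def2-TZVP//B3LYP-D3(BJ)/def2-SVP in the gas phase, came out 5.6 kcal/mol too small.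

Setting the two paths side by side, the barrier in electronic energy above the reactant at its lowest located minimum at ωB97M-V/def2-TZVP//B3LYP-D3(BJ)/def2-SVP in the gas phase of the one-five hydrogen shift to Z-alkene path lies 14.6 kcal/mol above that of the one-seven hydrogen shift to EZ-alkenes path, and the one-seven hydrogen shift to EZ-alkenes path is favoured over the one-five hydrogen shift to Z-alkene path, of the paths computed.

Now the two product sides. The reaction energy in electronic energy between the separate, relaxed molecules of the two sides at ωB97M-V/def2-TZVP//B3LYP-D3(BJ)/def2-SVP in the gas phase on the one-seven hydrogen shift to EZ-alkenes path, 0.9 kcal/mol, is lower than that on the one-five hydrogen shift to Z-alkene path, 7.0 kcal/mol.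

Next, the saddle points, and what the bonds are doing there. The charges are IAO charges and the bond orders are of Wiberg's kind, in the IAO basis, at B3LYP-D3(BJ)/def2-SVP. The transition state is central in both paths. Looking at the hydrogen in transit on the one-seven path, at the transition state of the one-seven hydrogen shift to EZ-alkenes path, H8-C8 and H8-C1 are about equally far along. The two paths are about the same in the mean share of their change in bond order that the two forming and breaking bonds have made, the charge on H8, the charge on C8 and the synchronicity, all at the transition state.

What differs is the landing carbon. C1 is a bare methylene end in the reactant, while C2 bears the ring and the vinyl group. The landing carbons carry a charge of -0.33 e on C1 at the transition state of the one-seven hydrogen shift to EZ-alkenes path and a charge of -0.08 e on C2 at the transition state of the one-five hydrogen shift to Z-alkene path.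

Final check, the barriers at the geometry's own level: the barrier in electronic energy above the reactant at its lowest located minimum at B3LYP-D3(BJ)/def2-SVP in the gas phase on the one-seven hydrogen shift to EZ-alkenes path, 21.8 kcal/mol, is lower than that on the one-five hydrogen shift to Z-alkene path, 40.8 kcal/mol.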